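A: Here is the step: `N#Cc1ccc([C:5]2=[CH:4][CH2:8][S:9](=O)(=O)[CH2:1]2)cc1>>N#Cc1ccc([C:5]([CH:4]=[CH2:8])=[CH2:1])cc1.O=[S:9]=O`. C8-S9 and C1-S9 have to break, and nothing new has to be made between separate atoms.

B: Read the ring for me. Which atoms close it?

A: Five atoms: C5, C4, C8, S9 and C1. C5 and C4 share the one ring double bond, C5 also carries the para-cyanophenyl group, and C4 carries a single hydrogen. C8 and C1 are the two methylene groups, and each is bonded to S9, the sulfur with its two oxygens.

B: S9 is then held in the ring by two bonds to carbon. What leaves once both are gone?

A: S9 leaves with both its oxygens as `O=S=O`. The four carbons stay joined in the chain C1, C5, C4, C8.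

B: Those four carbons have two ends that have lost their sulfur. How does the drawing settle the bonds between them?

A: C8-C4 rises to a double bond, C5-C1 rises to a double bond, and C4-C5 drops to a single bond. The ring is gone: the diene `[CH2:8]=[CH:4][C:5](=[CH2:1])c1ccc(C#N)cc1` has C1 and C8 as its methylene ends, and the aryl group stays on C5, an inner carbon of the diene.

B: And the cyano group and the aryl ring?

A: Both are drawn the same on each side of the arrow.

B: How high is the barrier to this ring opening?

A: Each number in a solvent rests on single points at the gas-phase geometries, in electronic energy at B3LYP-D3(BJ)/def2-SVP, and is set against the gas phase; the barrier is counted from the minimum at the reactant end of the path; up to 0.5 kcal/mol counts as about the same. The step has a barrier of 19.6 kcal/mol in the gas phase. Acetonitrile raises the barrier by 2.1 kcal/mol in the conductor-like model and raises it by 2.3 kcal/mol in SMD. Toluene raises the barrier by 1.2 kcal/mol in the conductor-like model and raises it by 1.3 kcal/mol in SMD. Of the two solvents in the conductor-like model, acetonitrile gives the higher barrier, by 0.9 kcal/mol.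

B: Charges are IAO charges. The labelled atoms are the five ring atoms as drawn, C1, C4, C5, C8 and S9: C8-S9 and C1-S9 break, C8-C4 and C5-C1 rise to double bonds, and C4-C5 drops to a single bond.

A: The labelled atoms bear 0.59 e less charge, whatever its sign, at the transition state than at the reactant end of the path. Of every 100 steps computed alike whose labelled atoms bear over 0.10 e less charge, signs aside, at the transition state, acetonitrile in the conductor-like model lowers the barrier in 31, leaves it about the same in 36 and raises it in 33: this step is one of the 33 with the higher barrier; in SMD acetonitrile raises this step's barrier. With the geometries unchanged, a better level, ωB97M-V/def2-TZVP, gives this step a gas-phase barrier of 33.5 kcal/mol.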